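Notes to self on the boat allylboration. What the forecaster could see: the drawn structures, the list of bonds that change, and the shape of the ring that was asked about. What it could not see: any energy, length or bond order from the calculation.

The structures themselves: partner A is `[CH2:1]=[CH:8][CH2:6][B:5](OC)OC`, which bears C1, B5, C6 and C8, and partner B is `CC[CH:3]=[O:4]`, which bears C3 and O4. Read off the drawing, C1-C3 forms, B5-O4 forms and C6-B5 breaks. The allyl group is handed from boron to the aldehyde carbon, C3-O4 drops to a single bond, and the allyl double bond is drawn in a new place in the product `[CH2:6]=[CH:8][CH2:1][C@@H:3](CC)[O:4][B:5](OC)OC`. The reacting atoms C6, C8, C1, C3, O4 and B5 close a ring of six atoms at the transition state, here in the boat shape.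

Now the forecast. The forecaster pictured a single cyclic event in which boron would act as an internal acid toward the aldehyde oxygen. It reasoned that the two methoxy groups on boron would feed lone-pair density into the empty orbital on boron, so the barrier should go up somewhat. The forecaster thought the ethyl group on the aldehyde would deactivate the carbonyl a bit further. It reasoned that the boat would force eclipsing around the ring and would bring a methoxy group near the ethyl group, so the barrier should go up again compared with the chair. For the geometry, the forecaster expected the boron-oxygen contact to be a bit longer than the eventual single bond. It expected the carbon-carbon contact to be still long. The forecaster concluded that the transition state should sit about midway, since it pictured one contact well along, another only partly made, and the carbon-boron bond stretched but not cleaved.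

Then the calculation, geometry before energy. The optimised saddle point has C1-C3 at 2.25 Å at the transition state, against C1-C3 at 1.54 Å at the product end of the path. On that distance: the blind forecast of 2.25 Å for C1-C3 at the transition state was exactly right, which counts as a hit. The other new bond comes out as B5-O4 at 1.55 Å, and the path ends with B5-O4 at 1.36 Å at the product end of the path. The blind forecast of 1.72 Å for B5-O4 at the transition state was 0.17 Å too long. For completeness, the departing bond goes from C6-B5 at 1.60 Å at the reactant end of the path to C6-B5 at 1.78 Å at the transition state.

How far has each bond come? A convention to fix here: bond orders are Wiberg bond orders in the IAO basis and charges are IAO charges, at B3LYP-D3(BJ)/def2-SVP. In these terms B5-O4 stands at 62% of its change in bond order at the transition state, while C1-C3 stands at 33% of its change in bond order and C6-B5 stands at 31% of its change in bond order. Over all of them, the three forming and breaking bonds have made 42% of their change in bond order on average. Where the saddle point lies on the path: the blind forecast that the transition state would be central holds: this is a central transition state. The mode that carries the system over is a single imaginary frequency of 311i cm-1, and C1-C3 makes up 71% of the stretching of the three forming and breaking bonds in the imaginary mode.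

Energies come next, and their convention needs stating once: what follows is electronic energy at ωB97M-V/def2-TZVP on geometries from B3LYP-D3(BJ)/def2-SVP in the gas phase wherever nothing else is named, with each barrier counted from the separated molecules. The whole step comes with a -43.1 kcal/mol reaction energy in electronic energy between the separate, relaxed molecules of the two sides at ωB97M-V/def2-TZVP//B3LYP-D3(BJ)/def2-SVP in the gas phase. For the climb, the computed result is a barrier in electronic energy above the separated molecules at ωB97M-V/def2-TZVP//B3LYP-D3(BJ)/def2-SVP in the gas phase that comes to 12.4 kcal/mol. As for the height, the blind forecast of 22.0 kcal/mol for the barrier in electronic energy above the separated molecules at ωB97M-V/def2-TZVP//B3LYP-D3(BJ)/def2-SVP in the gas phase was 9.6 kcal/mol too high.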